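A: The forecaster had the structures, the bonds that change, the level, the medium and the question; it had no number of the calculation. The step as drawn is `C[C@@H:8]1[CH:6]=[C:9](Cl)[CH2:7][S:3]1(=O)=O>>C/[CH:8]=[CH:6]/[C:9](Cl)=[CH2:7].O=[S:3]=O`.

A: The step drawn here, read from left to right, is a cheletropic loss of sulfur dioxide from a 3-sulfolene to a diene.

B: What can anyone read off the drawing?

A: The ring of the starting sulfone is five-membered, with the atoms S3, C8, C6, C9 and C7. C8 bears the methyl group, C9 bears the chlorine, and S3 bears two oxygens. C8-S3 and C7-S3 break. C8-C6 rises to a double bond, C9-C7 rises to a double bond, and C6-C9 drops to a single bond.

B: What did the forecaster make of the two bonds to sulfur?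

A: The forecaster reasoned that both would break in a single step. It thought that the methyl group on C8 would stabilise the developing allylic character there. It expected C8-S3 to be stretched further than C7-S3 at the saddle point. It also thought that neither bond would be severed at that point.

B: And the height of the climb, and the look of the saddle point?

A: The forecaster assumed that the fragmentation would be moderately uphill in electronic energy. It judged that the bonds to sulfur would be partly gone at the top, and it concluded that the transition state would be central. The forecaster reasoned that these same two points would fix the height of the barrier.

B: Then over to the calculation. What kind of path does it find?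

A: The path runs in one stage, with a single imaginary frequency of 263i cm-1.

B: Take the bond to the methyl-bearing carbon.

A: The optimised structures have C8-S3 measuring 1.86 Å at the reactant end of the path and C8-S3 measuring 2.44 Å at the transition state. The forecast of 2.50 Å for C8-S3 came out 0.06 Å too long, which counts as a hit.

B: And its partner on the methylene side?

A: Here the structures give C7-S3 measuring 1.84 Å at the reactant end of the path and C7-S3 measuring 2.16 Å at the transition state. The forecast of 2.35 Å for C7-S3 came out 0.19 Å too long. For the numbers that come next, the bond orders are of Wiberg's kind, in the IAO basis and the charges are IAO charges, at B3LYP-D3(BJ)/def2-SVP.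

B: So how far have the bonds come?

A: The pair on sulfur shows C8-S3 with a bond order of 0.28 at the transition state and C7-S3 with a bond order of 0.43. Along the carbon chain stand C8-C6 with a bond order of 1.39, C9-C7 with a bond order of 1.29 and C6-C9 with a bond order of 1.46. C8-S3 has covered 61% of the way to its product bond order, and C7-S3 has covered 43% of the way to its product bond order. The two breaking bonds have made 52% of their change in bond order on average, with a synchronicity of 0.83 at the transition state. The blind forecast that the transition state would be central holds: the transition state is central.

B: What do the charges do on the atoms that part company?

A: Sulfur comes with a charge of 1.90 e on S3 at the reactant end of the path and a charge of 1.52 e on S3 at the transition state. The methyl-bearing carbon comes with a charge of -0.27 e on C8 at the reactant end of the path and a charge of -0.12 e on C8 at the transition state. The methylene carbon comes with a charge of -0.44 e on C7 at the reactant end of the path and a charge of -0.37 e on C7 at the transition state.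

B: Now the energies. What is the footing?

A: Barriers are counted from the minimum at the reactant end of the path; unless something else is named they are given in electronic energy, in the gas phase, at ωB97X-D/def2-TZVP//B3LYP-D3(BJ)/def2-SVP. The step comes with a reaction energy of 14.4 kcal/mol in electronic energy between the minima at the two ends of the path at ωB97X-D/def2-TZVP//B3LYP-D3(BJ)/def2-SVP in the gas phase.

B: Does the medium move the climb?

A: Going from the gas phase to the SMD (solvation model based on density) continuum model of acetonitrile at B3LYP-D3(BJ)/def2-SVP, in electronic energy, moves the barrier, counted from the reactant at its lowest located minimum, by 0.1 kcal/mol, which counts as about the same.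

B: And the barrier itself, across the functionals?

A: Keeping the structures of the saddle point and of the minima on both sides as B3LYP-D3(BJ)/def2-SVP gave them, the barrier in electronic energy above the minimum at the reactant end of the path in the gas phase is 19.2 kcal/mol at B3LYP-D3(BJ)/def2-SVP, 30.5 kcal/mol at M06-2X/def2-TZVP, 30.3 kcal/mol at PBE0-D3(BJ)/def2-TZVP, 32.4 kcal/mol at ωB97M-V/def2-TZVP and 31.8 kcal/mol at ωB97X-D/def2-TZVP. The blind forecast of 36.0 kcal/mol for the barrier in electronic energy above the minimum at the reactant end of the path at ωB97X-D/def2-TZVP//B3LYP-D3(BJ)/def2-SVP in the gas phase came out 4.2 kcal/mol too high.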